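Look at the amine `CCNC(C)(C)C` with me, and begin where the forecaster began. The forecaster thought at once of a fragmentation that would push one methyl group of the tert-butyl side out as methane. That much you can read off the drawing yourself. In labelled form the step is `C[CH2:4][NH:8][C:1](C)(C)[CH3:5]>>C/[CH:4]=[NH+:8]\[C-:1](C)C.[CH4:5]`. The bond C1-C5 breaks, the bond C4-H4 breaks, and the bond C5-H4 forms. What is left behind? A fragment drawn with a positive formal charge on N8 and a negative formal charge on C1, written `C/[CH:4]=[NH+:8]\[C-:1](C)C`, next to methane. The reacting atoms C4, N8, C1, C5 and H4 close a ring of five atoms at the transition state.

How did the reasoning go on from there? The forecaster reasoned that a charge-separated product would find hardly any stabilisation without a surrounding medium. It reasoned that two bonds would be given up while only one new bond and a partial pi system would come back. The deficit, in the forecaster's view, would have to be carried by the transition state, so the barrier was expected to be very high. The forecaster argued that the methyl groups remaining on C1 and the methyl group on C4 would help only slightly. The forecaster concluded that a transition state on the way to so costly a product should look like that product, that is, late. It therefore expected C1-C5 to be strongly stretched at the saddle point. It expected H4 to be more than midway out of its bond to C4, and it thought that H4 would not yet be bound completely to C5.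

Now to the optimised structures, geometry before energy. Where does the carbon-carbon bond start? The reactant minimum has C1-C5 measuring 1.54 Å at the reactant end of the path, and the saddle point has C1-C5 measuring 2.60 Å at the transition state. On this distance, the forecast of 2.20 Å for C1-C5 was 0.40 Å too short. What about the hydrogen that travels? You find C4-H4 measuring 1.11 Å at the reactant end of the path, and then C4-H4 measuring 1.32 Å at the transition state. The forecast of 1.40 Å for C4-H4 was 0.08 Å too long, which counts as a hit. On the receiving side the structure shows C5-H4 measuring 1.50 Å, against C5-H4 measuring 1.10 Å at the product end of the path.

Distances alone do not tell you how much bonding remains, and for that you need bond orders. A word on definitions: the charges are IAO charges and the bond orders are of Wiberg's kind, in the IAO basis, at B3LYP-D3(BJ)/def2-SVP. For the two breaking bonds, the bond order of C4-H4 at the transition state, 0.54, is larger than that of C1-C5, 0.31. The new bond to methane appears with a C5-H4 bond order of 0.42 at the transition state. How far along is each change? In the analysis C1-C5 stands at 69% of its change in bond order, while C4-H4 stands at 42% of its change in bond order and C5-H4 stands at 43% of its change in bond order. By this measure, the guess that H4 would be more than midway out of its bond to C4 does not hold. As the path is followed, along the path C5-H4 and C4-H4 change together. Averaging helps you place the saddle point: on average the three forming and breaking bonds stand at 51% of their change in bond order at the transition state. As to where the saddle point lies, the blind forecast that the transition state would be late does not hold: the saddle point is central.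

That leaves the energies. Here is the convention for them: the level is ωB97M-V/def2-TZVP//B3LYP-D3(BJ)/def2-SVP in the gas phase and the energies are given in electronic energy, unless something else is named; a barrier is counted from the minimum at the reactant end of the path. How costly is the product pair? The two ends of the path are separated by a 49.1 kcal/mol reaction energy in electronic energy between the minima at the two ends of the path at ωB97M-V/def2-TZVP//B3LYP-D3(BJ)/def2-SVP in the gas phase. And how high is the climb? The calculation finds a barrier in electronic energy above the minimum at the reactant end of the path at ωB97M-V/def2-TZVP//B3LYP-D3(BJ)/def2-SVP in the gas phase that comes to 83.9 kcal/mol. For the height of the saddle point, the blind forecast of 88.0 kcal/mol for the barrier in electronic energy above the minimum at the reactant end of the path at ωB97M-V/def2-TZVP//B3LYP-D3(BJ)/def2-SVP in the gas phase was 4.1 kcal/mol too high.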